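What could the forecaster see? Only the drawn structures, the list of changing bonds, and the question. No energy, no length, no bond order. I take the same view for a moment.

The reaction is `CC(N)[C:4](C[CH:8]=[O:9])([OH:6])[CH2:7]O>>CC(N)[C:4](C[CH:8]([OH:9])[CH2:7]O)=[O:6]`. I read the bonds off the drawing. C7-C4 breaks. C8-C7 forms. O6-H6 breaks. O9-H6 forms. In the reactant, O6 is a hydroxyl oxygen on C4 and O9 is the aldehyde oxygen on C8. In the product, O6 is a ketone oxygen and O9 bears the former H6. The atoms C4, O6, H6, O9, C8 and C7 make a ring of six at the saddle point. One molecule on each side.

Now the forecaster's reasoning. The forecaster mistook C7, which bears a hydroxyl oxygen with lone pairs, for a plain alkyl carbon, and reasoned that such a carbon would be a poor migrating group, since it has no lone pair and no pi system to support two partial bonds. It expected both partial carbon-carbon bonds to be long. The forecaster thought that the proton shift between the oxygens would help, but that the barrier should be large without an outside acid or base. It expected a transition state close to central. The forecaster pictured H6 between the two oxygens and somewhat nearer O6, since it thought ketone formation would come later than hydroxyl loss.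

I turn to the geometry. The calculation gives lengths of 2.14 Å for C8-C7 and 1.51 Å for O9-H6 and 2.36 Å for C7-C4 and 1.05 Å for O6-H6 at the transition state.

Lengths alone do not tell me how far each bond has changed. I need bond orders, and a convention for them: by bond order is meant the Wiberg bond order in the IAO basis, by charge the IAO charge, at B3LYP-D3(BJ)/def2-SVP on the data set's geometries. For the carbon shift the calculation gives a C7-C4 bond order of 0.29 at the transition state and a C8-C7 bond order of 0.41. On their shares of change: C7-C4 has made 69% of its change in bond order, and C8-C7 has made 42% of its change in bond order. Next the proton. The bond order of O6-H6 at the transition state, 0.63, is larger than that of C7-C4, 0.29. On the two bonds to H6: O6-H6 and O9-H6 are about equally far along at the transition state. For all four bonds: on average the four forming and breaking bonds stand at 40% of their change in bond order at the transition state.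

The two carbon-oxygen bonds come next. The calculation gives a C4-O6 bond order of 1.31 and a C8-O9 bond order of 1.47. I also look at the migrating carbon and its two partners, where the calculation puts -0.20 e on C7, 0.33 e on C4 and 0.20 e on C8.

Now I need energies. A convention comes before them: energies are given in electronic energy at B3LYP-D3/TZVP in the gas phase, unless something else is named, and a barrier is counted from the reactant as the data set optimised it on its own. The RGD1 data set gives the energies, at B3LYP-D3/TZVP; ours, on the set's geometries, are the bond orders and charges, at B3LYP-D3(BJ)/def2-SVP; the set assigned the saddle point to this reaction with a trained classifier, and it reports no path followed from it at a DFT level. How high is the climb? The calculation gives a barrier in electronic energy at B3LYP-D3/TZVP in the gas phase (above the reactant as the data set optimised it on its own) that comes to 64.3 kcal/mol. For the balance of the two sides it gives a reaction energy in electronic energy at B3LYP-D3/TZVP in the gas phase (between the molecules of the two sides, each as the data set optimised it on its own) that comes to -4.8 kcal/mol. For the way back it gives a 69.2 kcal/mol reverse barrier in electronic energy at B3LYP-D3/TZVP in the gas phase (above the product as the data set optimised it on its own).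

The verdicts, one item at a time. On the barrier: the blind forecast of 44.0 kcal/mol for the barrier in electronic energy at B3LYP-D3/TZVP in the gas phase (above the reactant as the data set optimised it on its own) was 20.3 kcal/mol too low. On the breaking carbon-carbon bond: the blind forecast of 2.15 Å for C7-C4 at the transition state was 0.21 Å too short. On the breaking bond to the proton: the forecast of 1.15 Å for O6-H6 was 0.10 Å too long, which counts as a hit. On the place of the transition state: the blind forecast that the transition state would be central holds: the transition state is central.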